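Start with the drawn starting material, `C/[N:6]=[C:2](\c1ccc(F)cc1)[O:4][c:9]1ccccc1`. C2 is the carbon in the middle. It carries O4, and O4 holds a phenyl ring through C9. C2 is also double-bonded to N6, which bears a methyl group, and it carries a 4-fluorophenyl group. The partner, `C/[N:6]=[C:2](\c1ccc(C#N)cc1)[O:4][c:9]1ccccc1`, differs in one place: a 4-cyanophenyl group stands on C2. A cyano group in place of the fluorine on that ring is the whole change.

The step moves the phenyl ring from oxygen to nitrogen: `C/[N:6]=[C:2](\c1ccc(F)cc1)[O:4][c:9]1ccccc1>>C[N:6]([C:2](c1ccc(F)cc1)=[O:4])[c:9]1ccccc1`. C9-N6 forms and C9-O4 breaks. O4-C2 rises to a double bond, and C2-N6 drops to a single bond. As drawn, C2 keeps its three neighbours, and neither of the two bonds at C9 touches it. The varied group therefore stands one atom away from both O4 and N6, the two atoms that trade C9.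

What does the swap do to the height of the barrier? What happens at the transition state, around the atoms that trade C9? And where does the step end?

For the energies that come now, barriers are counted from the reactant at its lowest located minimum; unless something else is named they are given in electronic energy, in the gas phase, at ωB97M-V/def2-TZVP//B3LYP-D3(BJ)/def2-SVP. From the 4-cyanophenyl member to the 4-fluorophenyl member the barrier in electronic energy above the reactant at its lowest located minimum at ωB97M-V/def2-TZVP//B3LYP-D3(BJ)/def2-SVP in the gas phase goes down by 1.2 kcal/mol, from 41.5 kcal/mol to 40.3 kcal/mol.

Now the two transition states, side by side. For the description of the bonds and atoms there, by bond order is meant the Wiberg bond order in the IAO basis, by charge the IAO charge, at B3LYP-D3(BJ)/def2-SVP. The varied group stands next to N6, and N6 is the atom that takes on the phenyl ring. The new bond, C9-N6, is the one to ask about here: how much of it has formed in each member? Then C9-O4: how much of it has gone? What charge sits on C9, the carbon in transit, and on O4 and N6 at either side of it? And how evenly do the two bonds change? The two members are about the same in the mean share of their change in bond order that the two forming and breaking bonds have made, the charge on C9, the charge on O4, the charge on N6 and the synchronicity, all at the transition state. As for the place of the saddle point between reactant and product, the transition state is central in both members.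

Both products carry a carbonyl group at C2, and N6 bears the methyl group and the phenyl ring: `CN(C(=O)c1ccc(F)cc1)c1ccccc1` and `CN(C(=O)c1ccc(C#N)cc1)c1ccccc1`. Between the relaxed molecules, the reaction energy in electronic energy between the separate, relaxed molecules of the two sides at ωB97M-V/def2-TZVP//B3LYP-D3(BJ)/def2-SVP in the gas phase for the 4-cyanophenyl member, -20.7 kcal/mol, and that for the 4-fluorophenyl member, -20.4 kcal/mol, are about the same.

How far does the barrier gap hang on the level of theory? The barrier in electronic energy above the reactant at its lowest located minimum at B3LYP-D3(BJ)/def2-SVP in the gas phase for the 4-fluorophenyl member, 39.4 kcal/mol, is lower than that for the 4-cyanophenyl member, 40.5 kcal/mol.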